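Two bonds are at stake in `CO[C:2]([O:5][CH2:9][C:8](c1ccc(C#N)cc1)=[CH2:6])=[S:7]>>CO[C:2](=[O:5])[S:7][CH2:6][C:8](c1ccc(C#N)cc1)=[CH2:9]`: S7-C6 has to be made and O5-C9 has to be broken. As drawn, from left to right, this step is a [3,3] rearrangement of an O-allylic thiono compound to the S-allylic thiolo compound, drawn as one step.

What is the molecule on the left? It is a thionocarbonate, `[CH2:6]=[C:8]([CH2:9][O:5][C:2](=[S:7])OC)c1ccc(C#N)cc1`. C2 carries a methoxy group, a double bond to S7 and a single bond to O5. O5 is joined to the methylene carbon C9, and C9 is joined to C8. C8 bears a benzene ring, with a cyano group para to the point of attachment, and it has a double bond to the terminal methylene carbon C6. Read along its bonds, S7, C2, O5, C9, C8 and C6 make an open chain of six atoms, with sulfur at one end and C6 at the other.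

What stands on the right? It is a thiolocarbonate, `[CH2:9]=[C:8]([CH2:6][S:7][C:2](=[O:5])OC)c1ccc(C#N)cc1`. Here C2 carries the methoxy group, a double bond to O5 and a single bond to S7. S7 is joined to C6, a methylene carbon on this side, and C6 is joined to C8. C8 bears the same cyano-substituted benzene ring and has a double bond to C9, the terminal methylene carbon of the product.

Which bonds between these atoms change their drawn order? C2-O5 rises to a double bond and S7-C2 drops to a single bond. C9-C8 rises to a double bond and C8-C6 drops to a single bond.

Electronic energies in the gas phase are used throughout; reaction energies are differences between the reactant and the product, each at its lowest located minimum; both levels are run on one set of geometries, from B3LYP-D3(BJ)/def2-SVP.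

For this step the calculation gives a reaction energy of -15.1 kcal/mol at M06-2X/def2-TZVP and of -16.8 kcal/mol at ωB97M-V/def2-TZVP; that is a shift of -1.7 kcal/mol.

Over 344 counted steps of this class, shifts run from -1.8 kcal/mol to -1.1 kcal/mol in eight cases of ten, with a median of -1.4 kcal/mol; among those counted, this step lies inside that span.

On a further step of the class, take 1.4 kcal/mol off its reaction energy at M06-2X/def2-TZVP to estimate the one at ωB97M-V/def2-TZVP, give or take 0.4 kcal/mol, that span's farthest reach from its median; it is the shift's spread that the margin measures: how near either level comes to the true value is another matter.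

This step by the rule: -15.1 kcal/mol less 1.4 kcal/mol comes to -16.5 kcal/mol; the value computed at ωB97M-V/def2-TZVP is -16.8 kcal/mol; 0.3 kcal/mol apart, inside the margin.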